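Which bonds have to be made and broken in `NC(=O)[CH2:5][CH2:7][CH2:9][OH:8]>>[O:8]=[CH2:9].[H][H].NC(=O)[CH:5]=[CH2:7]`? One bond forms, H5-H8. Three break: C5-H5, C7-C9 and O8-H8. C5-C7 rises to a double bond, and C9-O8 rises to a double bond. One reactant, `NC(=O)[CH2:5][CH2:7][CH2:9][OH:8]`, gives three products: `[CH2:9]=[O:8]`, `[H][H]` and `[CH2:7]=[CH:5]C(N)=O`. In the reactant, C5 carries H5 and O8 carries H8, and in the products these two hydrogens are bonded to each other.

At the saddle point between these ends, the reacting atoms form a ring of six atoms: H5, H8, O8, C9, C7 and C5. The saddle point and the minima on both sides were optimised at B3LYP-D3(BJ)/def2-SVP in the gas phase. Before any barrier is quoted, what has to be known? Which level it belongs to, and from which point it is counted. Here, energies are given in electronic energy at B3LYP-D3(BJ)/def2-SVP in the gas phase, unless something else is named, and a barrier is counted from the minimum at the reactant end of the path.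

Every other level in this account is a single point on those optimised structures. How far does the barrier differ once another level is applied to them, and in which direction? Does the size of the difference depend on which level is taken? Set against B3LYP-D3(BJ)/def2-SVP, M06-2X/def2-TZVP//B3LYP-D3(BJ)/def2-SVP raises the barrier, counted from the minimum at the reactant end of the path, by 8.6 kcal/mol, both in electronic energy in the gas phase. And the remaining level? Set against B3LYP-D3(BJ)/def2-SVP, ωB97M-V/def2-TZVP//B3LYP-D3(BJ)/def2-SVP raises the barrier, counted from the minimum at the reactant end of the path, by 8.9 kcal/mol, both in electronic energy in the gas phase.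

What, then, are the absolute figures, the ones a paper quotes? The barrier in electronic energy above the minimum at the reactant end of the path in the gas phase, always with the saddle point and the minima on both sides as optimised at B3LYP-D3(BJ)/def2-SVP, comes to 81.8 kcal/mol at B3LYP-D3(BJ)/def2-SVP, 90.4 kcal/mol at M06-2X/def2-TZVP and 90.7 kcal/mol at ωB97M-V/def2-TZVP.

One question remains, and it concerns the two ends of the path: how much energy separates the two minima, and what does each level make of that gap? The calculation arrives at a reaction energy in electronic energy between the minima at the two ends of the path at B3LYP-D3(BJ)/def2-SVP in the gas phase that comes to 49.4 kcal/mol. The next single point brings a reaction energy in electronic energy between the minima at the two ends of the path at M06-2X/def2-TZVP//B3LYP-D3(BJ)/def2-SVP in the gas phase that comes to 52.3 kcal/mol. The remaining one brings a reaction energy in electronic energy between the minima at the two ends of the path at ωB97M-V/def2-TZVP//B3LYP-D3(BJ)/def2-SVP in the gas phase that comes to 51.5 kcal/mol.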